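The reaction `CC(C)O[C:9]1=[CH:6][CH2:2][N:8]=[N:5][C@@H:3]1C>>CC(C)O/[C:9]([CH:6]=[CH2:2])=[CH:3]/C.[N:8]#[N:5]` starts from a six-membered ring that contains two adjacent nitrogen atoms, N5 and N8, joined by a double bond. N5 is bonded to C3, a ring carbon that bears a methyl group and one hydrogen and is a stereocentre. N8 is bonded to C2, a methylene carbon. The other two ring atoms, C6 and C9, are joined by a double bond: C6 bears one hydrogen and stands next to C2, while C9 bears the isopropoxy group through its oxygen and stands next to C3. The isopropoxy group therefore sits on an alkene carbon directly beside the carbon that carries the methyl group.

Reading across the arrow, C2-N8 and C3-N5 break, and the ring opens into two molecules. The nitrogen pair leaves as dinitrogen, so N5-N8 rises to a triple bond. The four ring carbons stay connected as an open chain. C2-C6 rises to a double bond, C9-C3 rises to a double bond, and C6-C9 drops to a single bond. Each of the six ring bonds thus changes in the same step, while the isopropoxy and methyl groups keep their bonds. The organic product is a diene with a methylene end at C2, the isopropoxy group on the inner carbon C9, and the methyl group on C3. C3 ceases to be a stereocentre, and the double bond between C9 and C3 is drawn with a defined configuration.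

Energies are electronic, at B3LYP-D3(BJ)/def2-SVP; the barrier is counted from the minimum at the reactant end of the path; each number in a solvent rests on single points at the gas-phase geometries and is set against the gas phase; 0.5 kcal/mol or less counts as about the same. The calculation gives this loss of dinitrogen a barrier of 14.8 kcal/mol in the gas phase. Acetonitrile raises the barrier by 1.8 kcal/mol in the conductor-like model and raises it by 2.6 kcal/mol in SMD. Toluene raises the barrier by 1.0 kcal/mol in the conductor-like model and raises it by 1.5 kcal/mol in SMD. Of the two solvents in the conductor-like model, acetonitrile gives the higher barrier, by 0.8 kcal/mol. By charge is meant the IAO charge. The labelled atoms are the ring atoms C2, C3, C6, C9, N5 and N8 as drawn, and the bonds that change at them are C2-N8 and C3-N5, which break, C2-C6 and C9-C3, which rise to double bonds, N5-N8, which rises to a triple bond, and C6-C9, which drops to a single bond. At the transition state the labelled atoms bear about as much charge, signs aside, as at the reactant end of the path. Of every 100 steps computed alike whose labelled atoms bear about as much charge, signs aside, at the transition state, acetonitrile in the conductor-like model lowers the barrier in 51, leaves it about the same in 33 and raises it in 16: this step is one of the 16 with the higher barrier; in SMD acetonitrile raises this step's barrier.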